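What bonds change in the step `[H]/N=C(N)\[C:1](O)=[CH:9]/[C:8](=[O:2])[OH:7]>>[H]/N=C(/N)[C:1](O)([OH:7])[CH:9]=[C:8]=[O:2]`, and what barrier does this step have? C1-O7 has to be made and C8-O7 has to be broken. The bonds that change in this step: a carbon-oxygen bond forms, a carbon-oxygen bond breaks, a carbon-carbon single bond becomes a double bond and a carbon-carbon double bond becomes a single bond; the members of its class, steps that start from one molecule, drawn from two public data sets and recomputed here, share this pattern. The class takes in which changing bonds share an atom and leaves out all else in a structure; in size the members go up to 10 non-hydrogen atoms. The reactant is one open-chain molecule, an enol whose carbon C1 carries a hydroxyl group and an amidine group and is double-bonded to C9. C9 carries one hydrogen and the carboxylic acid carbon C8, which bears the carbonyl oxygen O2 and the hydroxyl oxygen O7. O7 is the atom that changes partners: it leaves C8, taking its hydrogen with it, and attaches to C1, two bonds away along the chain. C1-C9 drops to a single bond and C8-C9 rises to a double bond. At the saddle point, C1, C9, C8 and O7 form a ring of four atoms, and O2 lies outside it. The product is a geminal diol and a ketene in one molecule: C1 now bears two hydroxyl groups, and C9, with its one hydrogen, forms the ketene unit with C8 and O2. The geometries come from B3LYP-D3(BJ)/def2-SVP; the barriers, electronic energies in the gas phase, count from the minimum at the reactant end of the path. This step's barrier is 55.3 kcal/mol at B3LYP/def2-SVP and 54.7 kcal/mol at B3LYP-D3(BJ)/def2-SVP: it moves by -0.6 kcal/mol. Eight of ten of the 302 steps of its class computed alike show a move between -1.1 kcal/mol and +0.2 kcal/mol, with a median of -0.4 kcal/mol: this step lies inside that span. A small median move, -0.4 kcal/mol: the allowance is what to mind; what carries over to a next step computed alike is the barrier at B3LYP/def2-SVP plus the class's median, with an allowance of 0.7 kcal/mol, as an estimate of the barrier at B3LYP-D3(BJ)/def2-SVP: of the steps counted, eight of ten or more bear that out. For this step the sum of 55.3 kcal/mol and the median is 54.9 kcal/mol; the barrier at B3LYP-D3(BJ)/def2-SVP is 54.7 kcal/mol, 0.2 kcal/mol away, within the allowance; without the median the distance is 0.6 kcal/mol. The 302 steps counted include this step.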